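I start with what is drawn. The reactant is `C[C:4]1([OH:5])C[CH:7]=[CH:1][CH2:2]1`, a ring of five carbons. C4 carries a methyl group and the hydroxyl group, O5 with H5 on it. C4 is bonded to C2, a methylene carbon. C2 is bonded to C1, and C1 is joined to C7 by the double bond. A further methylene carbon links C7 back to C4. The product is `C[C:4](C[CH2:7][CH:1]=[CH2:2])=[O:5]`, an open chain with a ketone at one end and a vinyl group at the other.

Next I list what must happen. C7-H5 forms. O5-H5 breaks. C4-C2 breaks, and that opens the ring. C4-O5 rises to a double bond. C2-C1 rises to a double bond. C1-C7 drops to a single bond. The reacting atoms O5, H5, C7, C1, C2 and C4 make a ring of six atoms at the transition state.

What would one expect from the structures alone? The forecaster reasoned that a closed loop of six reacting atoms should pass over a single saddle point, so that no intermediate would appear. The forecaster argued that a carbon-carbon bond and the bond from oxygen to hydrogen would have to break in the same motion. It reasoned that only the new bond to hydrogen and the new carbonyl bond would pay for this, so the climb should be thermally demanding. The forecaster thought the methyl group on C4 would steady the developing ketone carbon. It reasoned that C4-C2 should therefore stretch before the hydrogen moves. The forecaster judged bond breaking and bond making to be balanced, so the saddle point should sit near the middle of the path.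

Now I walk the path. I fix my conventions before anything else: energies are given in electronic energy at B3LYP-D3(BJ)/def2-SVP in the gas phase, unless something else is named, and a barrier is counted from the minimum at the reactant end of the path. Also, by bond order is meant the Wiberg bond order in the IAO basis, by charge the IAO charge.

I stop where the ring bond is the thing to look at, and I check where H5 stands between O5 and C7. There, 51% into the stretch of the path in which the bonds change, the electronic energy at B3LYP-D3(BJ)/def2-SVP in the gas phase stands at 52.1 kcal/mol above the minimum at the reactant end of the path; C7-H5 is 1.96 Å long (bond order 0.07), O5-H5 is 0.99 Å long (0.76), C4-C2 is 2.37 Å long (0.51).

How do the two bonds to H5 relate to each other? In the calculation, along the path O5-H5 and C7-H5 change together. Now the sequence of ring opening and hydrogen transfer. The blind forecast that C4-C2 would change before O5-H5 along the path holds: along the path O5-H5 lags behind C4-C2.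

Where is the top? The transition state lies at 71% of the stretch of the path in which the bonds change. On its position, the blind forecast that the transition state would be central holds: judged by how far the bond changes have come, the transition state is central.

How high is it? The path's own top gives a barrier of 58.0 kcal/mol in electronic energy above the minimum at the reactant end of the path at B3LYP-D3(BJ)/def2-SVP in the gas phase. A second level on the same geometry yields a barrier of 65.7 kcal/mol in electronic energy above the minimum at the reactant end of the path at ωB97M-V/def2-TZVP//B3LYP-D3(BJ)/def2-SVP in the gas phase. The blind forecast of 42.0 kcal/mol for the barrier in electronic energy above the minimum at the reactant end of the path at B3LYP-D3(BJ)/def2-SVP in the gas phase was 16.0 kcal/mol too low.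

I move on to the product end and look at H5 once again, and at the gap between C4 and C2. Here, 97% into the stretch of the path in which the bonds change, the electronic energy at B3LYP-D3(BJ)/def2-SVP in the gas phase stands at 23.6 kcal/mol above the minimum at the reactant end of the path; C7-H5 is 1.11 Å long (bond order 0.84), O5-H5 is 1.79 Å long (0.05), C4-C2 is 2.62 Å long (0.03).

One question is left, the shape of the whole path: the blind forecast that the path would run in one stage holds: along the path the bonds change in one stage.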